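`C[c:4]1[n:8][n:2][cH:5][n:11][n:9]1.CC/[CH:1]=[CH:10]/[N+](=O)[O-]>>CC[C@@H:1]1[C@H:5]2[N:2]=[N:8][C@:4](C)([N:9]=[N:11]2)[C@H:10]1[N+](=O)[O-]`

`C[c:4]1[n:8][n:2][cH:5][n:11][n:9]1.CO/[CH:1]=[CH:10]/[N+](=O)[O-]>>CO[C@H:1]1[C@H:5]2[N:2]=[N:8][C@:4](C)([N:9]=[N:11]2)[C@@H:10]1[N+](=O)[O-]`

The pair shown is made of two reactions of a single class: each time, from left to right as drawn, a Diels-Alder reaction of an azine with an alkene or allene.

One group separates the two drawings: the ethyl member has an ethyl group on C1, attached through carbon, and the methoxy member has a methoxy group on C1, attached through oxygen. Left-hand side, both members: two separate molecules. One is the azine, a six-membered ring running C4, N8, N2, C5, N11, N9, with a methyl group on C4 and hydrogen on C5. The other is the alkene, with its double bond C10-C1, the nitro group on C10 and the varied group on C1. Right-hand side, both members: one molecule, a bridged bicycle with C4 and C5 as bridgeheads, linked by three two-atom bridges: N8-N2, N9-N11 and C10-C1. Two bonds form: C4-C10 and C5-C1. No two atoms bonded on the left are unbonded on the right. C10-C1 drops to a single bond. Each of C4-N8, C4-N9, N2-C5 and N11-C5 drops to a single bond, and each of N8-N2 and N9-N11 rises to a double bond. The varied group sits on C1 on both sides, directly on an atom whose bonds change.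

The reaction energies compared are electronic ones, for the gas phase; reaction energies are ranked with their signs, the more negative being the lower, and not ranked at 1.0 kcal/mol or less apart; one definition serves both members: right-hand side less left-hand side, taken between the separate, relaxed molecules of the two sides; structures are not part of the comparison: reactants and products are those optimised at B3LYP-D3(BJ)/def2-SVP for both levels.

At B3LYP-D3(BJ)/def2-SVP the reaction energy of the ethyl member is -18.8 kcal/mol and that of the methoxy member -11.2 kcal/mol; the ethyl member's reaction energy is the lower of the two, by 7.6 kcal/mol.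

The reaction energies at B3LYP-D3(BJ)/def2-TZVP are -12.7 kcal/mol (the ethyl member) and -5.9 kcal/mol (the methoxy member), so that the ethyl member lies 6.8 kcal/mol lower.

Run the methoxy member's reaction forwards and the ethyl member's backwards, on paper: the energy of that exchange is the methoxy member's reaction energy less the ethyl member's.

Between B3LYP-D3(BJ)/def2-SVP and B3LYP-D3(BJ)/def2-TZVP the shifts in reaction energy are +6.1 kcal/mol for the ethyl member, +5.3 kcal/mol for the methoxy member; the difference was +7.6 kcal/mol and becomes +6.8 kcal/mol: a change of 0.8 kcal/mol.

For 319 counted pairs from 277 reactions of the class, by size, reaction energies shift by 5.9 kcal/mol in the median and differences change by 0.6 kcal/mol; eight in ten differences change by no more than 1.2 kcal/mol; ranking is possible at B3LYP-D3(BJ)/def2-SVP for 233 pairs: at B3LYP-D3(BJ)/def2-TZVP the ranking comes out the same in 206, opposite in none, too close to call in 27; this pair was itself counted for the class.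

For a pair of the class that was not counted, no correction is applied: the difference at B3LYP-D3(BJ)/def2-SVP is taken over at B3LYP-D3(BJ)/def2-TZVP, and eight times out of ten that misses by 1.2 kcal/mol or less; the lower member stays the lower in 206 of 233 pairs that can be ranked; one reaction energy alone shifts by 5.9 kcal/mol in the median, at least double the 0.6 kcal/mol of a difference; the 1.2 kcal/mol reflects how the differences scatter, not how accurate either level is.

In this pair the difference changes by 0.8 kcal/mol, within the rule's 1.2 kcal/mol; the ranking is the same both times: the ethyl member lies lower at B3LYP-D3(BJ)/def2-SVP and at B3LYP-D3(BJ)/def2-TZVP.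

How often such an estimate holds was counted on some computed cases of the class; for further cases it may hold less often.

The reaction energies are better taken from ωB97M-V/def2-TZVP, which on the same geometries gives -22.4 kcal/mol for the ethyl member and -16.2 kcal/mol for the methoxy member.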